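The bonds to be made and broken come first, and the drawing is the only witness I accept at this stage: `Cc1ccc([C:4]#[N+:3][CH-:8]/[CH:7]=[CH:6]/C)cc1>>Cc1ccc([C:4]2=[N:3][CH:8]=[CH:7][C@@H:6]2C)cc1`. Read it atom by atom. C4-C6 forms, and no bond breaks. C8-C7 rises to a double bond, and C7-C6 drops to a single bond. In the reactant, C4 carries a six-membered carbon ring with a methyl group on it, N3 carries the formal positive charge, C8 carries the formal negative charge, and C6 carries a methyl group. The chain runs C4, N3, C8, C7, C6, and the new bond joins its two ends. N3 sits between C4 and C8 in both structures. The product as drawn holds a five-membered ring with one nitrogen atom in it, and its formal charges are gone. The two carbon atoms C8 and C7 end up doubly bonded inside the ring, and C4 ends up doubly bonded to N3. The hydrogen and the methyl group on C6 stay where they are.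

As drawn, from left to right, this step is a 1,5-electrocyclisation of a C-vinyl nitrile ylide.

Distances and energies lie outside any drawing, and those are what a sceptic asks for. The ground rules come now: the level is B3LYP-D3(BJ)/def2-SVP in the gas phase, the energies are given in electronic energy and a barrier is counted from the minimum at the reactant end of the path, unless something else is named. For the bonds, the bond orders are of Wiberg's kind, in the IAO basis and the charges are IAO charges.

Start with the one bond that forms. How long is C4-C6 on the climb, and what bond order does it carry there? 26% into the stretch of the path in which the bonds change, the electronic energy at B3LYP-D3(BJ)/def2-SVP in the gas phase stands at 11.1 kcal/mol above the minimum at the reactant end of the path; C4-C6 is 2.53 Å long (bond order 0.24). Where does the transition state lie? The transition state lies at 34% of the stretch of the path in which the bonds change. And how high does it stand? The climb comes out as a barrier that comes to 11.4 kcal/mol above the minimum at the reactant end of the path, in electronic energy at B3LYP-D3(BJ)/def2-SVP in the gas phase. Alongside it stands a barrier that comes to 8.9 kcal/mol above the minimum at the reactant end of the path, in electronic energy at ωB97M-V/def2-TZVP//B3LYP-D3(BJ)/def2-SVP in the gas phase. How far has C4-C6 come in bond order at that saddle point? At the transition state the forming bond stands at 25% of its change in bond order; under 40% counts as early and over 60% as late, so it is early; the per cent of the stretch measures something else, the place on the way.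

And on the far side of the saddle point, how long is C4-C6, and what bond order does the calculation find for it now? 50% into the stretch of the path in which the bonds change, the electronic energy at B3LYP-D3(BJ)/def2-SVP in the gas phase stands at 9.2 kcal/mol above the minimum at the reactant end of the path; C4-C6 is 2.22 Å long (bond order 0.52). Careful, though: the point at 50% of that stretch is not the path's end: its energy stands 48.8 kcal/mol above the minimum at the product end of the path. The calculation gives a reaction energy that comes to -39.6 kcal/mol between the minima at the two ends of the path, in electronic energy at B3LYP-D3(BJ)/def2-SVP in the gas phase. On the same geometries the more reliable ωB97M-V/def2-TZVP gives this step a reaction energy of -48.4 kcal/mol.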